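Look first at the ring of `COC(=O)[C:9]1=[C:2](c2ccccc2)[O:8][C:7](=[O:10])[C:4]1=[O:1]`, a ring of five atoms: O8, C7, C4, C9 and C2. C7 carries the carbonyl oxygen O10 and is bonded to the ring oxygen O8. Next to it, C4 carries the carbonyl oxygen O1. C9 bears the methyl ester group, and C2 bears the phenyl ring and closes the ring through O8.

The reaction as drawn is `COC(=O)[C:9]1=[C:2](c2ccccc2)[O:8][C:7](=[O:10])[C:4]1=[O:1]>>COC(=O)[C:9]([C:2](c1ccccc1)=[O:8])=[C:4]=[O:1].[C-:7]#[O+:10]`.

As drawn, from left to right, this step is a loss of carbon monoxide from a furan-2,3-dione to an alpha-oxoketene.

Two bonds break, O8-C7 and C7-C4, and C7 leaves with O10 as carbon monoxide. In the open chain that remains, O8-C2 rises to a double bond, C4-C9 rises to a double bond, and C9-C2 drops to a single bond.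

The forecaster reasoned that the adjacent carbonyl groups at C7 and C4 should repel each other. It reasoned that losing carbon monoxide should relieve this repulsion. The new ketene was expected to gain from conjugation with the ester and the benzoyl carbonyl. The forecaster judged that these features should make the fragmentation easy. For the energy balance, the forecaster argued that the triple bond of carbon monoxide should favour the products. It reasoned that the two broken sigma bonds and the high-energy ketene should count against them. The forecaster concluded that the fragmentation should cost energy overall.

Now for the numbers. Unless something else is named, an energy here is an electronic energy at ωB97M-V/def2-TZVP on geometries from B3LYP-D3(BJ)/def2-SVP in the gas phase, and a barrier is counted from the reactant at its lowest located minimum.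

The calculation places the saddle point at a 28.3 kcal/mol barrier in electronic energy above the reactant at its lowest located minimum at ωB97M-V/def2-TZVP//B3LYP-D3(BJ)/def2-SVP in the gas phase. Concerning the height of that climb, the blind forecast of 31.0 kcal/mol for the barrier in electronic energy above the reactant at its lowest located minimum at ωB97M-V/def2-TZVP//B3LYP-D3(BJ)/def2-SVP in the gas phase was 2.7 kcal/mol too high.

Zero-point energy is the vibrational energy that a molecule keeps even at absolute zero. With that term included, the climb comes to a 25.2 kcal/mol barrier in electronic energy with zero-point energy above the reactant at its lowest located minimum at ωB97M-V/def2-TZVP//B3LYP-D3(BJ)/def2-SVP in the gas phase.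

The enthalpy scale shows a 26.0 kcal/mol barrier in enthalpy above the reactant at its lowest located minimum at ωB97M-V/def2-TZVP//B3LYP-D3(BJ)/def2-SVP in the gas phase.

Free energy brings a 24.0 kcal/mol barrier in free energy (harmonic, 1 atm) above the reactant at its lowest located minimum at ωB97M-V/def2-TZVP//B3LYP-D3(BJ)/def2-SVP in the gas phase.

Changing the standard state gives a 24.0 kcal/mol barrier in free energy (harmonic, 1 M) above the reactant at its lowest located minimum at ωB97M-V/def2-TZVP//B3LYP-D3(BJ)/def2-SVP in the gas phase.

Treating the low modes differently yields a 24.4 kcal/mol barrier in free energy (low modes after Grimme, 1 atm) above the reactant at its lowest located minimum at ωB97M-V/def2-TZVP//B3LYP-D3(BJ)/def2-SVP in the gas phase.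

With both of those choices made, the figure is a 24.4 kcal/mol barrier in free energy (low modes after Grimme, 1 M) above the reactant at its lowest located minimum at ωB97M-V/def2-TZVP//B3LYP-D3(BJ)/def2-SVP in the gas phase.

Then there is the question of where the count starts. Taken from the end of the path itself, the calculation has a 28.3 kcal/mol barrier in electronic energy above the minimum at the reactant end of the path at ωB97M-V/def2-TZVP//B3LYP-D3(BJ)/def2-SVP in the gas phase.

Now to where the step leads.

The path ends with a 10.1 kcal/mol reaction energy in electronic energy between the minima at the two ends of the path at ωB97M-V/def2-TZVP//B3LYP-D3(BJ)/def2-SVP in the gas phase.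

The geometry method shows an 18.8 kcal/mol reaction energy in electronic energy between the minima at the two ends of the path at B3LYP-D3(BJ)/def2-SVP in the gas phase.

The products have a 12.1 kcal/mol reaction energy in electronic energy between the separate, relaxed molecules of the two sides at ωB97M-V/def2-TZVP//B3LYP-D3(BJ)/def2-SVP in the gas phase.

The blind forecast of 6.0 kcal/mol for the reaction energy in electronic energy between the separate, relaxed molecules of the two sides at ωB97M-V/def2-TZVP//B3LYP-D3(BJ)/def2-SVP in the gas phase was 6.1 kcal/mol too low.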